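The forecaster pictured a bridged arrangement on seeing `C/N=C(\N)[C@@H](N)C#N` go to `CN1[C@@H](N)[C@]1(N)C#N`. The labelled reaction is `C/[N:5]=[C:3](\N)[C@@H:8](N)[C:7]#N>>C[N:5]1[C@@:3](N)([C:7]#N)[C@@H:8]1N`. Read off the drawing, the job is plain enough. The cyano carbon C7 sits on C8 in the starting material and on C3 in the product, so C8-C7 breaks and C3-C7 forms. The nitrogen N5, which carries the methyl group, is doubly bonded to C3 at the start. In the product it is part of a three-membered ring, so C8-N5 forms. The reacting atoms C3, N5, C8 and C7 make up a ring of four atoms at the transition state.

The forecaster reasoned that the cyano group would sit partly bonded to both carbons while N5 bends toward C8. It reasoned that the starting material would give up the conjugation between its carbon-nitrogen double bond and the neighbouring amino group. It thought that a carbon-carbon single bond to a cyano group would be costly to break. The forecaster argued that a linear cyano carbon should migrate poorly as a bridging group, so that the bridged geometry would be reached only at high cost. A barrier above usual pericyclic values was therefore expected. The forecaster judged that the product would be less stabilised than the starting material, so that the saddle point should look like the product. The ring bond from N5 was expected to be advanced at that point. The migrating carbon was expected to stand roughly midway, and it should lean toward C3.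

Now the geometry that the calculation gives. The saddle point shows lengths of 1.88 Å for C3-C7 and 2.25 Å for C8-N5 and 2.51 Å for C8-C7 at the transition state. For scale, the path begins with C8-C7 at 1.49 Å at the reactant end of the path, and it closes with C3-C7 at 1.46 Å at the product end of the path and C8-N5 at 1.46 Å.

How far has each bond come? A word on the measures: bond orders are Wiberg bond orders in the IAO basis and charges are IAO charges, at B3LYP-D3(BJ)/def2-SVP. By that count, C8-C7 stands at 97% of its change in bond order at the transition state, while C3-C7 stands at 50% of its change in bond order. The migrating carbon thus lies further toward C3, and is less bonded to C8, than in the roughly midway bridge that the forecaster expected. For the ring closure, C8-N5 stands at 9% of its change in bond order. On the whole, the three forming and breaking bonds have made 52% of their change in bond order on average. The calculation also gives a bond order of 1.41 for C3-N5. The charges tell where the electrons of the departing group go: the calculation gives 0.09 e on C7 at the reactant end of the path and -0.18 e on C7 at the transition state. On its former partner it gives -0.04 e on C8 at the reactant end of the path and 0.17 e on C8 at the transition state.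

Next the cost. As a convention, what follows is electronic energy at ωB97M-V/def2-TZVP on geometries from B3LYP-D3(BJ)/def2-SVP in the gas phase wherever nothing else is named, with each barrier counted from the minimum at the reactant end of the path. The calculation gives a barrier of 66.8 kcal/mol in electronic energy above the minimum at the reactant end of the path at ωB97M-V/def2-TZVP//B3LYP-D3(BJ)/def2-SVP in the gas phase. Across the methods, the same saddle point gives a barrier in electronic energy above the minimum at the reactant end of the path in the gas phase of 65.3 kcal/mol at B3LYP-D3(BJ)/def2-SVP, 67.9 kcal/mol at M06-2X/def2-TZVP and 66.8 kcal/mol at ωB97M-V/def2-TZVP. For the step as a whole the calculation gives a reaction energy of 21.8 kcal/mol in electronic energy between the minima at the two ends of the path at ωB97M-V/def2-TZVP//B3LYP-D3(BJ)/def2-SVP in the gas phase.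

That leaves the verdicts, item by item. On the barrier: the blind forecast of 58.0 kcal/mol for the barrier in electronic energy above the minimum at the reactant end of the path at ωB97M-V/def2-TZVP//B3LYP-D3(BJ)/def2-SVP in the gas phase came out 8.8 kcal/mol too low. On the bond from the migrating carbon to C3: the blind forecast of 2.05 Å for C3-C7 at the transition state came out 0.17 Å too long. On the ring bond from nitrogen: the forecast of 1.80 Å for C8-N5 came out 0.45 Å too short. On the position of the saddle point: the blind forecast that the transition state would be late does not hold: the saddle point is central.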